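Here is the step on the board, and we read it from left to right: `C/[C:6]([CH3:9])=[S+:7]/[C-:1]1CCCC1>>C[C:6](=[CH2:9])[S:7][CH:1]1CCCC1`.

The forecaster thought of the carbanionic C1 as an internal base that would take H9 from C9.

The step drawn here, read from left to right, is a 1,4-shift of a hydrogen in a thiocarbonyl ylide, from an alkyl group on one ylide carbon to the other ylide carbon, giving a vinyl sulfide.

This is one of two possible 1,4-hydrogen shifts of this thiocarbonyl ylide, and the other was not computed.

Let us go slowly through what the drawing gives us. On the left, S7 bears a formal positive charge and C1 a formal negative charge. S7 is double-bonded to C6 and single-bonded to C1. C1 belongs to the saturated ring, and C6 carries two methyl groups, one of which holds C9 and H9. So the hydrogen has to travel from one end of the ylide to the other, across C6 and S7. On the right, the former H9 is attached to C1, C6 carries a double bond to C9, S7 carries two single bonds, and no formal charge remains. H9-C1 forms and H9-C9 breaks. C9-C6 rises to a double bond.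

Now we follow the forecaster from there. The forecaster reasoned that the charge-separated ylide would be a high-energy species with a weak carbon-sulfur double bond. It argued that the neutral vinyl sulfide would have a full carbon-carbon double bond and a normal carbon-sulfur single bond. From that contrast it expected a large driving force. The forecaster concluded that the transition state should be early and resemble the reactant. The breaking bond to C9 should be only modestly stretched, and the forming bond to C1 should still be long.

For the height of the barrier, the forecaster judged the carbanion on C1 to be a strong, soft base. It reasoned that the positively charged sulfur would activate the methyl hydrogens on C9. It judged the cyclic arrangement of the shift to be accessible. Those points should bring the barrier below those of sigmatropic hydrogen shifts in neutral hydrocarbons. The forecaster concluded with a guessed value for the barrier and a guessed length for each bond to H9.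

So we want three things from the calculation: a height, two lengths, and a place for the transition state along the path. We take them in that order, and we begin by fixing our terms. What follows is electronic energy at ωB97M-V/def2-TZVP on geometries from B3LYP-D3(BJ)/def2-SVP in the gas phase wherever nothing else is named, with each barrier counted from the minimum at the reactant end of the path.

How high is the climb from the ylide? The calculation gives a barrier of 15.4 kcal/mol in electronic energy above the minimum at the reactant end of the path at ωB97M-V/def2-TZVP//B3LYP-D3(BJ)/def2-SVP in the gas phase. The blind forecast of 20.0 kcal/mol for the barrier in electronic energy above the minimum at the reactant end of the path at ωB97M-V/def2-TZVP//B3LYP-D3(BJ)/def2-SVP in the gas phase came out 4.6 kcal/mol too high.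

For the step as a whole we can write a reaction energy in electronic energy between the minima at the two ends of the path at ωB97M-V/def2-TZVP//B3LYP-D3(BJ)/def2-SVP in the gas phase that comes to -41.5 kcal/mol.

Let us turn to the saddle point itself. The optimised structure has a single imaginary frequency of 1194i cm-1, and the path runs in one stage.

Now the bond that H9 leaves. We start from an H9-C9 distance of 1.10 Å at the reactant end of the path. The next stop is the transition state, with an H9-C9 distance of 1.30 Å at the transition state. The forecast of 1.32 Å for H9-C9 came out 0.02 Å too long, which counts as a hit.

What about the bond that H9 is making? The finished bond in the vinyl sulfide has an H9-C1 distance of 1.10 Å at the product end of the path. The computed saddle has an H9-C1 distance of 1.63 Å at the transition state. The forecast of 1.50 Å for H9-C1 came out 0.13 Å too short.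

Look next at how the hydrogen moves as it crosses the saddle: H9-C1 makes up 61% of the stretching of the two forming and breaking bonds in the imaginary mode, while H9-C9 makes up 39% of the stretching of the two forming and breaking bonds in the imaginary mode.

For the last question we need one more convention on the board. The bond orders are of Wiberg's kind, in the IAO basis and the charges are IAO charges, at B3LYP-D3(BJ)/def2-SVP. Around H9 we read an H9-C1 bond order of 0.34 at the transition state and an H9-C9 bond order of 0.60. In the heavy-atom frame we read a C9-C6 bond order of 1.33 and an S7-C1 bond order of 1.14.

How far along is the step at the saddle? Along the path H9-C9 and H9-C1 change together. In numbers, H9-C1 has made 35% of its change in bond order at the transition state, and H9-C9 has made 37% of its change in bond order. H9-C9 and H9-C1 are about equally far along at the transition state, with a synchronicity of 0.97 at the transition state. On average the two forming and breaking bonds stand at 36% of their change in bond order at the transition state. The blind forecast that the transition state would be early holds: the transition state is early.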